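`N[C:6](=O)[O:9]/[CH:2]=[CH:4]/O`

An amino group and a carbonyl oxygen sit on C6, O9 links C6 to C2, and a hydroxyl group sits on C4 in `N[C:6](=O)[O:9]/[CH:2]=[CH:4]/O>>N[C:6](=O)[C@H:4](O)[CH:2]=[O:9]`. Sorted by what happens to the bonds, this step stands with steps that start from one molecule, from a public data set, recomputed alike, in which likewise a carbon-carbon bond forms, a carbon-oxygen bond breaks, a carbon-oxygen single bond becomes a double bond and a carbon-carbon double bond becomes a single bond. The sorting looks at the changing bonds and at which of them share an atom, at nothing beyond in the molecule; the members hold up to 10 non-hydrogen atoms.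

What is the reactant? It is a single open-chain molecule, a carbamate ester of an enol. C6, with its nitrogen and its two oxygens, makes up the carbamate group. C2 and C4 are the two carbons of a carbon-carbon double bond, and each carries one hydrogen and one oxygen. The reacting atoms run as a chain from C6 through O9 and C2 to C4, with C6 and C4 as its two ends.

Which bonds change? The carbamoyl carbon C6 passes from O9 to C4: C6-C4 forms and C6-O9 breaks. In the same step C2-O9 rises to a double bond and C2-C4 drops to a single bond. Neither molecule as drawn holds a ring, but at the saddle point the reacting atoms form a ring of four atoms.

What is new in the product? C2 is now an aldehyde carbon, and C6 heads a primary amide. C4 is a stereocentre that bears C6, C2, its hydroxyl group and a hydrogen.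

Both barriers are electronic energies in the gas phase, counted from the minimum at the reactant end of the path, on geometries from B3LYP-D3(BJ)/def2-SVP. At M06-2X/def2-TZVP this step's barrier is 66.2 kcal/mol, at ωB97M-V/def2-TZVP 62.4 kcal/mol: a move by -3.8 kcal/mol. Among the 82 steps of its class computed alike the median move is -3.0 kcal/mol; between -3.8 kcal/mol and -1.1 kcal/mol lie eight of ten: this step lies at the lower edge of that span. The barrier at ωB97M-V/def2-TZVP of a next step computed alike is estimated by its barrier at M06-2X/def2-TZVP with the class's median added, give or take 1.9 kcal/mol: of the steps counted, eight of ten or more bear that out. This step's own barriers, 66.2 kcal/mol at M06-2X/def2-TZVP and 62.4 kcal/mol at ωB97M-V/def2-TZVP, differ by 3.8 kcal/mol; the sum with the median, 63.2 kcal/mol, is 0.8 kcal/mol off, within the allowance. This step belongs to the 82 steps counted.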